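`O=[c:1]1[o:7][n:6][c:2](-[c:9]2ccc(-c3ncco3)nc2)[o:5]1>>O=[C:1]=[O:7].c1coc(-c2cc[c:9]([N:6]=[C:2]=[O:5])cn2)n1`

`CC(C)(C)Oc1cc[c:9](-[c:2]2[n:6][o:7][c:1](=O)[o:5]2)cn1>>CC(C)(C)Oc1cc[c:9]([N:6]=[C:2]=[O:5])cn1.O=[C:1]=[O:7]`

One class holds both reactions shown: taken from left to right as drawn, either one is a loss of carbon dioxide from a dioxazolone to an isocyanate (the Lossen type).

One group is swapped: the oxazol-2-yl member has an oxazol-2-yl ring on its pyridine ring, and the tert-butoxy member has a tert-butoxy group at that same ring carbon. The oxazol-2-yl ring is bonded there through its carbon between nitrogen and oxygen, the tert-butoxy group through its oxygen. Left-hand side of each member: one molecule, the pyridine ring with a five-membered dioxazolone ring attached, C9 bonded to C2. That ring runs C1, O7, N6, C2, O5, and C1 also carries a carbonyl oxygen outside the ring. Right-hand side of each member: two molecules, carbon dioxide and a pyridyl isocyanate. Carbon dioxide holds C1, O7 and the carbonyl oxygen; the isocyanate chain runs C9, N6, C2, O5. Bond changes, the same in both members: C9-N6 is new, while C9-C2, N6-O7 and C1-O5 are gone. C2-O5 and O7-C1 each rise to a double bond. The swapped group stands on no atom whose bonds change and next to none. On the left-hand side its carbon is para to C9, with C9 bearing C2, and it lies beside the ring nitrogen. On the right-hand side it has that same place, para to C9, with C9 now bearing N6.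

Which member has the lower, that is the more negative, reaction energy is said only for differences above 1.0 kcal/mol; what is compared throughout is the reaction energy at B3LYP-D3(BJ)/def2-SVP in the gas phase; a reaction energy is, for both members, the difference between the separate, relaxed molecules of the two sides, left-hand side subtracted from right-hand side; neither kind of energy has structures of its own: structures and harmonic frequencies are those of B3LYP-D3(BJ)/def2-SVP; in the free energies the temperature is 298.15 K and each molecule is an ideal gas at 1 atm; one molecule ends as two in both reactions: translation and rotation are gained at the cost of vibration, a gain of entropy that the free energy counts and the electronic energy does not.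

For the reaction energy in electronic energy the calculation returns -42.0 kcal/mol for the oxazol-2-yl member and -39.3 kcal/mol for the tert-butoxy member: a difference of 2.7 kcal/mol, and the oxazol-2-yl member lies lower.

In free energy, -56.0 kcal/mol is computed as the reaction energy of the oxazol-2-yl member, -53.5 kcal/mol as that of the tert-butoxy member; the oxazol-2-yl member's reaction energy is the lower of the two, by 2.5 kcal/mol.

Run the tert-butoxy member's reaction forwards and the oxazol-2-yl member's backwards, on paper: the energy of that exchange is the tert-butoxy member's reaction energy less the oxazol-2-yl member's.

As the kind of energy changes, the oxazol-2-yl member's reaction energy shifts by -14.0 kcal/mol, the tert-butoxy member's by -14.2 kcal/mol; with its sign, the difference is +2.7 kcal/mol before and +2.5 kcal/mol after the change, 0.2 kcal/mol apart.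

From 190 reactions of this class 269 pairs were formed and counted: one reaction energy shifts by 14.1 kcal/mol and a pair's difference by 0.3 kcal/mol (median sizes); in eight pairs out of ten the difference changes by 0.6 kcal/mol at most; 104 pairs can be ranked in electronic energy, and in free energy the ranking is unchanged in 93, reversed in none and lost, as too close, in 11; this pair was itself counted for the class.

On a further pair from this class, the difference in free energy can be put equal to the one in electronic energy, a rule that is off by 0.6 kcal/mol or less eight times out of ten; in 93 of the 104 ranked pairs the lower member stays the same; for a single reaction energy the median shift is 14.1 kcal/mol: at least twice a difference's 0.3 kcal/mol; the accuracy of the harmonic treatment is not what these counts test.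

Carried over unchanged, this pair's difference would be off by 0.2 kcal/mol, within the 0.6 kcal/mol allowed; and the oxazol-2-yl member keeps the lower reaction energy from electronic energy to free energy.

How often such an estimate holds was counted on some computed cases of the class; for further cases it may hold less often.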